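`CC(C)[C:5]#[N+:2][O-:4].C/[CH:7]=[CH:3]/Br`

What happens when this nitrile oxide meets this bromoalkene, and how high is the barrier?

Start with the ring in which the bonds change: at the transition state the reacting atoms form a ring of five, C5, N2 and O4 from one partner and C7 and C3 from the other. The reaction as drawn is `CC(C)[C:5]#[N+:2][O-:4].C/[CH:7]=[CH:3]/Br>>CC(C)[C:5]1=[N:2][O:4][C@@H:7](C)[C@@H:3]1Br`. Take the partners one at a time. In `CC(C)[C:5]#[N+:2][O-:4]` an isopropyl group stands on C5, C5 is triple-bonded to N2, and N2 is bonded to O4. N2 carries a formal plus charge and O4 a formal minus charge, so the molecule is neutral overall. The atoms C5, N2 and O4 make up a chain of three, with C5 and O4 at its ends. In `C/[CH:7]=[CH:3]/Br` the double bond joins C7, which bears the methyl group, to C3, which bears the bromine, and each of these carbons has one hydrogen. The methyl group and the bromine stand trans across that double bond as drawn.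

Now read across the arrow. Each end of the chain gains a bond to one of the two alkene carbons, and the product `CC(C)[C:5]1=[N:2][O:4][C@@H:7](C)[C@@H:3]1Br` tells which end goes to which carbon. C5-C3 forms, so the carbon bearing the isopropyl group is joined to the carbon bearing the bromine. O4-C7 forms, so the oxygen is joined to the carbon bearing the methyl group. The triple bond C5-N2 becomes a double bond, and C3-C7 drops to a single bond. N2 and O4 carry no formal charge in the product. As drawn, the product has one ring of five atoms, running C5, N2, O4, C7, C3, and C7 and C3 are its two stereocentres.

How high is the climb to the transition state?

Each number in a solvent rests on single points at the gas-phase geometries, in electronic energy at B3LYP-D3(BJ)/def2-SVP, and is set against the gas phase; the barrier is counted from the complex of the two partners; up to 0.5 kcal/mol counts as about the same. For the step as drawn, the calculation gives a barrier of 16.4 kcal/mol in the gas phase. Acetonitrile leaves the barrier unchanged to the tenth of a kcal/mol in the conductor-like model and lowers it by 0.2 kcal/mol in SMD: both count as about the same as in the gas phase. Toluene leaves the barrier unchanged to the tenth of a kcal/mol in the conductor-like model and raises it by 0.2 kcal/mol in SMD: both count as about the same as in the gas phase. In the conductor-like model the barrier comes out about the same in acetonitrile and in toluene: 0.0 kcal/mol apart. By charge is meant the IAO charge. The labelled atoms are, as drawn, C5, N2 and O4 of `CC(C)[C:5]#[N+:2][O-:4]` and C7 and C3 of `C/[CH:7]=[CH:3]/Br`; at them C5-C3 and O4-C7 form, C5-N2 becomes a double bond and C3-C7 drops to a single bond. At the transition state the labelled atoms bear 0.16 e less charge, signs aside, than at the reactant end of the path. In every 100 steps computed alike whose labelled atoms bear over 0.10 e less charge, signs aside, at the transition state, acetonitrile in the conductor-like model lowers the barrier in 31, raises it in 33 and leaves it about the same in 36: this step belongs to the 36 with about the same barrier; in SMD acetonitrile leaves this step's barrier about the same.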